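Look at what sits on the reacting atoms in `COC(OC)[C:6]#[N+:2][CH-:5]/[CH:4]=[CH:9]\[CH3:1]>>COC(OC)/[CH:6]=[N:2]/[CH:5]=[CH:4]\[CH:9]=[CH2:1]`. C6, the nitrile carbon, carries a dimethoxymethyl group, a carbon bearing two methoxy groups and one hydrogen, and it is triply bonded to N2, which has the formal plus charge. At the far end of the chain, C1 is a methyl group on C9, and H1 is one of its three hydrogens. The step drawn here, read from left to right, is a [1,6] shift of hydrogen from a methyl group, cis to the dipole on the far carbon of the vinyl group, to the nitrile carbon of a C-vinyl nitrile ylide, giving a 2-azatriene. What does that ask of the bonds to hydrogen? The H1-C1 bond breaks and the H1-C6 bond forms. And where does the formal minus charge stand? On C5, next to N2; C5, C4 and C9 each carry one hydrogen. Along that chain, C1-C9 rises to a double bond, C9-C4 drops to a single bond, C4-C5 rises to a double bond, and N2-C6 drops from a triple to a double bond. In the product the formal charges are gone, C6 bears the former H1 beside the dimethoxymethyl group, and C1 is a methylene end. Both barriers are electronic energies in the gas phase, counted from the reactant at its lowest located minimum, on geometries from B3LYP-D3(BJ)/def2-SVP. The barrier of this step: 13.7 kcal/mol at B3LYP-D3(BJ)/def2-SVP; 16.1 kcal/mol at ωB97M-V/def2-TZVP; the move, +2.4 kcal/mol. Computed alike, 166 steps of its class show a median move of +2.8 kcal/mol; eight of ten are found in the span from +2.0 kcal/mol to +3.6 kcal/mol: this step lies inside that span. The barrier at ωB97M-V/def2-TZVP of a next step computed alike is estimated by its barrier at B3LYP-D3(BJ)/def2-SVP with the class's median added, give or take 0.8 kcal/mol: eight of ten or more of the steps counted came within the allowance. This step's own barriers, 13.7 kcal/mol at B3LYP-D3(BJ)/def2-SVP and 16.1 kcal/mol at ωB97M-V/def2-TZVP, differ by 2.4 kcal/mol; the sum with the median is 16.5 kcal/mol, 0.4 kcal/mol the distance left: within the allowance. None of the 166 steps counted is this step.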